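Let us look at what sits on the reacting atoms in `CC(=O)Oc1cccc[c:8]1[C:1](=O)[N:2]=[N+:7]=[N-:5]>>CC(=O)Oc1cccc[c:8]1[N:2]=[C:1]=O.[N:7]#[N:5]`. C1 is a carbonyl carbon with three neighbours: its oxygen, the ring carbon C8 and the nitrogen N2. The ring next to C8 carries an acetoxy group on the adjacent carbon, so the ester oxygen stands one atom away from the reacting centre. N2 starts the azide chain, which runs on through N7, with its formal positive charge, to N5, with its formal negative charge. On the right of the arrow, C8 is bound to N2, C1 still has its oxygen, and N7 and N5 have left as dinitrogen. So C8-C1 breaks, N2-N7 breaks, C8-N2 forms, and C1-N2 rises to a double bond.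

As drawn, from left to right, this step is a Curtius rearrangement.

What should we make of it from the drawing alone? The forecaster reasoned that the aryl group would migrate from C1 to N2 as dinitrogen leaves, in one concerted step. The forecaster thought that the ring would bridge C1 and N2 and spread the electron deficiency developing at nitrogen. Oxygen on the ring should help that bridging by donation. The forecaster judged the ester oxygen to be a weaker donor than an ether or hydroxyl oxygen. The forecaster concluded that the barrier would lie close to that of a plain aroyl azide, with a slight lowering from the oxygen. The forecaster expected the step to release energy. It reasoned that a weak nitrogen-nitrogen bond and a carbon-carbon bond would be traded for a carbon-nitrogen double bond and the third bond of dinitrogen.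

Now we fix how we count. Energies are given in electronic energy at ωB97M-V/def2-TZVP//B3LYP-D3(BJ)/def2-SVP in the gas phase, unless something else is named, and a barrier is counted from the reactant at its lowest located minimum. For this saddle point the calculation gives a barrier in electronic energy above the reactant at its lowest located minimum at ωB97M-V/def2-TZVP//B3LYP-D3(BJ)/def2-SVP in the gas phase that comes to 30.3 kcal/mol. As to the climb, the blind forecast of 27.0 kcal/mol for the barrier in electronic energy above the reactant at its lowest located minimum at ωB97M-V/def2-TZVP//B3LYP-D3(BJ)/def2-SVP in the gas phase came out 3.3 kcal/mol too low.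

From where else can we count? The path itself has a reactant end, and that is a starting point of its own. The count from there yields a barrier in electronic energy above the minimum at the reactant end of the path at ωB97M-V/def2-TZVP//B3LYP-D3(BJ)/def2-SVP in the gas phase that comes to 30.3 kcal/mol.

Next we leave the structures alone and change the method on the board. Keeping the structures of the saddle point and of the minima on both sides as B3LYP-D3(BJ)/def2-SVP gave them, the barrier in electronic energy above the reactant at its lowest located minimum in the gas phase is 39.1 kcal/mol at B3LYP-D3(BJ)/def2-SVP, 34.1 kcal/mol at B3LYP-D3(BJ)/6-31G(d), 44.2 kcal/mol at PBE0-D3(BJ)/def2-SVP, 41.3 kcal/mol at ωB97X-D/def2-SVP and 30.3 kcal/mol at ωB97M-V/def2-TZVP. Let us take the shifts one at a time. In electronic energy in the gas phase, the change from B3LYP-D3(BJ)/def2-SVP to B3LYP-D3(BJ)/6-31G(d)//B3LYP-D3(BJ)/def2-SVP lowers the barrier, counted from the reactant at its lowest located minimum, by 5.1 kcal/mol. Next, in electronic energy in the gas phase, the change from B3LYP-D3(BJ)/def2-SVP to PBE0-D3(BJ)/def2-SVP//B3LYP-D3(BJ)/def2-SVP raises the barrier, counted from the reactant at its lowest located minimum, by 5.0 kcal/mol. And for the last of the three, in electronic energy in the gas phase, the change from B3LYP-D3(BJ)/def2-SVP to ωB97X-D/def2-SVP//B3LYP-D3(BJ)/def2-SVP raises the barrier, counted from the reactant at its lowest located minimum, by 2.2 kcal/mol.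

Where does the step lead?

The step ends with a -57.9 kcal/mol reaction energy in electronic energy between the minima at the two ends of the path at ωB97M-V/def2-TZVP//B3LYP-D3(BJ)/def2-SVP in the gas phase. We also have a -50.3 kcal/mol reaction energy in electronic energy between the minima at the two ends of the path at B3LYP-D3(BJ)/def2-SVP in the gas phase. We further note a -55.2 kcal/mol reaction energy in electronic energy between the separate, relaxed molecules of the two sides at ωB97M-V/def2-TZVP//B3LYP-D3(BJ)/def2-SVP in the gas phase. The blind forecast of -40.0 kcal/mol for the reaction energy in electronic energy between the separate, relaxed molecules of the two sides at ωB97M-V/def2-TZVP//B3LYP-D3(BJ)/def2-SVP in the gas phase came out 15.2 kcal/mol too high.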